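Look at `COC(=O)[C:8](C#N)=[N+:6]=[N-:2].N#CC[N:1]=[CH2:5]>>COC(=O)[C@@:8]1(C#N)[N:6]=[N:2][N:1](CC#N)[CH2:5]1`: which bonds have to be made, and which broken? C8-C5 and N2-N1 form, and no bond breaks outright. As drawn, from left to right, this step is a 1,3-dipolar cycloaddition of a diazo compound to an imine. What do you have on the left? The diazo compound comes first. Its carbon C8 carries a methyl ester group and a cyano group, and it is doubly bonded to N6, which is doubly bonded to N2. As drawn, N6 bears a formal positive charge and N2 a formal negative charge. Next comes the imine. Its carbon C5 is a methylene end with two hydrogens, doubly bonded to N1, and N1 carries a cyanomethyl group. Which end meets which? C8 of the diazo compound bonds to C5 of the imine, and N2 bonds to N1. What happens to the bonds already there? C8-N6 drops to a single bond, and C5-N1 drops to a single bond. N6 and N2 are drawn with a double bond between them on both sides of the arrow, and the drawn product has no formal charges. And the other groups? The ester group and both cyano groups stand on the right as they stand on the left. What is new on the right is a ring of five atoms, running C8, N6, N2, N1, C5 and back to C8. C8 now bears the ester group, the cyano group, N6 and C5, and the product is drawn with one configuration at that centre. N1 bears the cyanomethyl group, N2 and C5, while C5 bears two hydrogens, N1 and C8. B3LYP-D3(BJ)/def2-SVP for energies, geometries and harmonic frequencies alike, ideal gases at 298.15 K and 1 atm each; in this class two molecules meet at the saddle point, and barriers count from the separated molecules. From electronic to Gibbs free energy a barrier adds three changes: zero-point energy, thermal enthalpy, and entropy times minus the temperature. In electronic energy 17.6 kcal/mol, in free energy 32.2 kcal/mol: this reaction's correction comes to +14.6 kcal/mol. Two molecules become one unit at the saddle point, so free motion turns into vibration: the entropy term alone comes to +14.1 kcal/mol. In the 54 reactions counted for this class the median correction is +14.7 kcal/mol, four in five from +13.8 kcal/mol to +15.8 kcal/mol; here it lies inside that range. What to try on a further reaction of the class: add 14.7 kcal/mol, allow a margin of 1.1 kcal/mol; at least four cases in five stayed inside that. For this reaction the sum is 32.3 kcal/mol, the computed barrier 32.2 kcal/mol: a gap of 0.1 kcal/mol, inside the margin.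

How often such an estimate holds was counted on some computed cases of the class; for further cases it may hold less often.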